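In `FC(F)(F)c1cccc([CH2:4][C:2][Cl:9])c1>>FC(F)(F)c1cccc(/[CH:4]=[CH:2]\[Cl:9])c1`, a chlorine atom, Cl9, sits on the reacting carbon C2, and a benzene ring sits on the reacting carbon C4. That ring also bears a trifluoromethyl group, meta to the carbon chain. As drawn, from left to right, this step is a 1,2-shift of hydrogen in a singlet carbene. On the left stands `FC(F)(F)c1cccc([CH2:4][C:2][Cl:9])c1`, the carbene. Its carbene carbon is C2, which carries no hydrogen. C4 is a methylene carbon, and H4 is one of its two hydrogens. On the right stands `FC(F)(F)c1cccc(/[CH:4]=[CH:2]\[Cl:9])c1`, an alkene in which C4 and C2 are the two doubly bonded carbons. One bond is new on the product side: H4-C2. One drawn bond is gone: H4-C4. C4-C2 rises to a double bond, drawn single on the left and double on the right. C2, bare of hydrogen in the carbene, holds H4 in the alkene, and C4 is left with one hydrogen. The drawing also fixes the shape of the new double bond: the ring on C4 and Cl9 on C2 stand cis across it. The geometries, the harmonic frequencies and the energies all come from one level, B3LYP-D3(BJ)/def2-SVP in the gas phase; both reaction energies are differences between the reactant and the product, each at its lowest located minimum, product side less reactant side; throughout this class one molecule becomes another; 298.15 K, every species an ideal gas at 1 atm. This step's reaction energy is -64.4 kcal/mol in electronic energy and -61.2 kcal/mol in free energy: a correction of +3.2 kcal/mol. +1.6 kcal/mol is the entropy term by itself: with the count of molecules unchanged, translation carries over and rotation nearly so; the remaining +1.6 kcal/mol of the correction comes from zero-point energy and thermal enthalpy. Across all classes, over 14,077 computed steps in which one molecule becomes another (none larger than 26 non-hydrogen atoms), the median correction is 0.0 kcal/mol, four in five from -1.7 kcal/mol to +2.8 kcal/mol; where no class is known, nothing is added to the electronic reaction energy; keep a margin of 2.8 kcal/mol. Among 117 counted steps of this class the median correction is +1.7 kcal/mol; +0.3 kcal/mol to +2.8 kcal/mol holds four in five; this step's own correction lies over that range. The class's rule gives a further step's reaction energy in free energy as its electronic reaction energy plus 1.7 kcal/mol, give or take 1.4 kcal/mol, as far as that range reaches from the median; the margins told here describe the correction's spread, not the reaction energy's accuracy. Worked on this step, the rule by the count of molecules keeps -64.4 kcal/mol; computed: -61.2 kcal/mol; 3.2 kcal/mol apart, outside the count's margin of 2.8 kcal/mol. By the class's median, -64.4 kcal/mol plus 1.7 kcal/mol, the estimate for this step is -62.7 kcal/mol: a gap of 1.5 kcal/mol to the computed -61.2 kcal/mol, outside the class's margin of 1.4 kcal/mol; here the class's rule comes nearer.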